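In `CS[C:10](C)=[CH2:3].C[C:1](=[O:2])[O:7][OH:9]>>CS[C@:10]1(C)[CH2:3][O:9]1.C[C:1]([OH:2])=[O:7]`, the alkene carbon C10 carries a methyl group and a methylthio group, and its neighbour C3 is a plain methylene end. One end of the double bond thus bears two groups and the other bears two hydrogens. On the second molecule, C1 carries a methyl group, a doubly bonded oxygen O2 and a single bond to O7. O7 is joined to O9, and O9 carries the hydrogen H9. That molecule is peracetic acid, and the bond between O9 and O7 is its peroxide bond.

What has to happen to get from the left side to the right? The product side gives the answer. O9 ends up bonded to both C3 and C10, in a three-membered ring of two carbons and one oxygen: an epoxide. C3-O9 and C10-O9 are new bonds, and C3-C10 drops to a single bond. O9 has to give up both of its old neighbours: O9-O7 breaks and O9-H9 breaks. H9-O2 is a new bond. The other product is acetic acid, in which O7-C1 rises to a double bond and C1-O2 drops to a single bond. The old carbonyl oxygen O2 has become the hydroxyl oxygen, and O7 has become the carbonyl oxygen.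

The sulfur keeps its methyl group and its bond to C10. In the epoxide, C10 holds four different groups: the sulfur, a methyl group, the ring carbon C3 and the ring oxygen O9. Every species on both sides is neutral as drawn.

How high is the barrier for this oxygen transfer?

No structure was relaxed in a solvent: each number there rests on single points at the gas-phase geometries and is set against the gas phase; energies are electronic, at B3LYP-D3(BJ)/def2-SVP, the barrier counted from the complex of the two partners; 0.5 kcal/mol or less counts as about the same.

The calculation gives this oxygen transfer a barrier of 17.4 kcal/mol in the gas phase.

In the conductor-like model acetonitrile lowers the barrier by 3.4 kcal/mol and toluene lowers it by 1.8 kcal/mol.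

In SMD acetonitrile lowers the barrier by 2.5 kcal/mol and toluene lowers it by 1.3 kcal/mol.

The two continuum models part most for acetonitrile: SMD gives a barrier 0.9 kcal/mol higher than the conductor-like model.

Charges are IAO charges.

The named atoms are the alkene carbons C3 and C10, the peracid carbon C1, its oxygens O2, O7 and O9, and the hydrogen H9, and the bonds that change at them are C3-O9, C10-O9, H9-O2, O9-H9, O9-O7, O7-C1, C3-C10 and C1-O2.

The named atoms bear 0.14 e more charge, whatever its sign, at the transition state than at the reactant end of the path.

Of every 100 steps computed alike whose named atoms bear over 0.10 e more charge, signs aside, at the transition state, acetonitrile in the conductor-like model lowers the barrier in 73, leaves it about the same in 20 and raises it in 7: this step is one of the 73 with the lower barrier; in SMD acetonitrile lowers this step's barrier.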